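`C=C[C:7](C(=O)OC)=[N+:8]=[N-:5].FC(F)(F)[C:3]#[CH:2]>>C=C[C@@:7]1(C(=O)OC)[N:8]=[N:5][C:3](C(F)(F)F)=[CH:2]1`

`CC[C:7](C(=O)OC)=[N+:8]=[N-:5].FC(F)(F)[C:3]#[CH:2]>>CC[C@:7]1(C(=O)OC)[N:8]=[N:5][C:3](C(F)(F)F)=[CH:2]1`

Read from left to right, both reactions drawn here are of one class: each is a 1,3-dipolar cycloaddition of a diazo compound to an alkyne.

The vinyl member and the ethyl member share one partner, a terminal alkyne whose C2 carries a hydrogen and whose C3 carries a trifluoromethyl group. They also share the frame of the diazo partner: C7 is the diazo carbon, N8 is the central nitrogen with the formal positive charge, N5 is the terminal nitrogen with the formal negative charge, and a methyl ester group is attached to C7 through its carbonyl carbon. In both reactions two bonds form, C7-C2 and N5-C3, and the drawing shows none breaking. These new bonds join the two ends of the three-atom diazo unit to the two alkyne carbons. In the same step, C7-N8 drops to a single bond and C2-C3 drops to a double bond. The one group that is changed stands on C7 itself, an atom that gains a bond: the vinyl member has there two carbons joined by a double bond, and the ethyl member has two carbons joined by a single bond. This group is drawn unchanged from reactant to product. Each product is a five-membered ring of C7, N8, N5, C3 and C2, with double bonds between the two nitrogens and between C3 and C2. In it, C7 carries four different substituents: N8, C2, the ester group and the changed group.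

All barriers here come from one level, B3LYP-D3(BJ)/def2-SVP, in the gas phase; no lower barrier is named where the two lie within 1.0 kcal/mol; either member's barrier starts from the separated molecules; no structure is optimised anew for the other kind of energy: geometries and harmonic frequencies are those of B3LYP-D3(BJ)/def2-SVP; a free energy here means 298.15 K and an ideal gas at 1 atm for every molecule; two freely moving molecules have become one body at the saddle point, which trades translation and rotation for vibration, and the free energy counts this trade where the electronic energy does not.

The vinyl member's barrier stands at 12.4 kcal/mol and the ethyl member's at 9.4 kcal/mol in electronic energy; the ethyl member's is the lower by 3.0 kcal/mol.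

For the vinyl member the barrier in free energy is 24.8 kcal/mol, for the ethyl member it is 22.0 kcal/mol: the ethyl member has the lower one, by 2.8 kcal/mol.

Between electronic energy and free energy the two barriers move by +12.4 kcal/mol (the vinyl member) and +12.6 kcal/mol (the ethyl member); taken as the ethyl member's barrier less the vinyl member's, the gap is -3.0 kcal/mol in electronic energy and -2.8 kcal/mol in free energy, a move of 0.2 kcal/mol.

Over 327 counted pairs, made of 313 reactions of this class, a gap moves by 0.6 kcal/mol in the median where a barrier moves by 12.8 kcal/mol (sizes alone), and by 1.1 kcal/mol or less in eight pairs of ten; of the 226 pairs whose gap is called in electronic energy, the order is kept in free energy by 196, turned round by none and too close to call for 30; this pair is one of those counted.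

Should a further pair of this class come up, the estimate of the gap in free energy is the gap in electronic energy, to within 1.1 kcal/mol in eight cases of ten; a barrier by itself moves by 12.8 kcal/mol in the median, at least twice as far as a gap (0.6 kcal/mol); how true the harmonic treatment is lies outside these numbers.

Worked on this pair: a move of 0.2 kcal/mol, within the 1.1 kcal/mol that eight of ten keep; and the order stands: the lower barrier is the ethyl member's in electronic energy and in free energy.

How often such an estimate holds was counted on some computed cases of the class; for further cases it may hold less often.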